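`C[c:10]1[n:11][n:8][cH:9][n:2][n:7]1.C[CH:4]=[CH2:5]>>C[C@:10]12[N:11]=[N:8][C@H:9]([N:2]=[N:7]1)[CH2:5][C@@H:4]2C`

`C[c:10]1[n:11][n:8][cH:9][n:2][n:7]1.C1CC([CH:4]=[CH2:5])C1>>C[C@@:10]12[N:11]=[N:8][C@@H:9]([N:2]=[N:7]1)[CH2:5][C@H:4]2C1CCC1`

The two reactions drawn here belong to one class: read from left to right, each is a Diels-Alder reaction of an azine with an alkene or allene.

The single change between the two structures stands on C4 of the alkene: the methyl member has a methyl group there, and the cyclobutyl member has a cyclobutyl ring. The azine is a tetrazine, the same molecule in both members. Its ring has six atoms, four nitrogens and two carbons. C9 carries a hydrogen, and C10 carries a methyl group of its own. The alkene partner is propene in the methyl member and vinylcyclobutane in the cyclobutyl member, with C4 as its substituted end and C5 as its methylene end. In both reactions two bonds form, C10-C4 and C9-C5, and as drawn none breaks. C4-C5 drops to a single bond. In the azine ring, C10-N7, C10-N11, N2-C9 and N8-C9 each drop to a single bond, while N7-N2 and N11-N8 each rise to a double bond. The changed group therefore sits directly on a reacting atom, at one end of the new bond C10-C4. Each product is a bridged bicyclic adduct: C10 and C9 are the bridgeheads, linked by three bridges, N11-N8, N7-N2 and C4-C5.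

For either member a barrier is the height above the separated molecules; one set of geometries, from B3LYP-D3(BJ)/def2-SVP, serves both levels; the numbers compared are electronic energies in the gas phase; which barrier is the lower is said only for gaps over 1.0 kcal/mol.

The barriers at B3LYP-D3(BJ)/def2-SVP are 9.7 kcal/mol for the methyl member and 8.6 kcal/mol for the cyclobutyl member; the gap is 1.1 kcal/mol, and the lower barrier is the cyclobutyl member's.

At ωB97M-V/def2-TZVP one finds a barrier of 13.7 kcal/mol for the methyl member and of 13.1 kcal/mol for the cyclobutyl member: 0.6 kcal/mol apart, and so too close to call.

The change from B3LYP-D3(BJ)/def2-SVP to ωB97M-V/def2-TZVP moves the methyl member's barrier by +4.0 kcal/mol and the cyclobutyl member's by +4.5 kcal/mol; with its sign, as the cyclobutyl member's barrier less the methyl member's, the gap reads -1.1 kcal/mol and then -0.6 kcal/mol: a move of 0.5 kcal/mol.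

Across 319 counted pairs of 277 reactions in this class, a gap moves by 0.6 kcal/mol in the median where a barrier moves by 4.0 kcal/mol (sizes alone), and by 1.6 kcal/mol or less in eight pairs of ten; 193 of the pairs have a gap that is called at B3LYP-D3(BJ)/def2-SVP: at ωB97M-V/def2-TZVP the order is kept in 151 of these, turned round in 6 and too close to call in 36; this pair is among those counted.

If a further pair of this class is in question, the gap at B3LYP-D3(BJ)/def2-SVP carries over to ωB97M-V/def2-TZVP as it is, within 1.6 kcal/mol in eight cases of ten; a single barrier is another matter: its median move, 4.0 kcal/mol, is at least twice the gap's, 0.6 kcal/mol; none of these numbers says how accurate either level is.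

The gap of this pair moves by 0.5 kcal/mol, which lies within the 1.6 kcal/mol that covers eight cases of ten; the cyclobutyl member has the lower barrier at B3LYP-D3(BJ)/def2-SVP; at ωB97M-V/def2-TZVP the two are too close to call.

How often such an estimate holds was counted on some computed cases of the class; for further cases it may hold less often.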